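`C1CO[B:5]([CH2:6][CH:2]=[CH2:1])O1.C1C[C:7](=[O:3])C1`

Boron B5 carries two oxygens of a five-membered ring and the allyl group, bound through C6, with C2 and C1 as the terminal alkene beyond it. The carbonyl carbon C7 sits in a four-membered carbon ring and bears O3. The step as drawn is `C1CO[B:5]([CH2:6][CH:2]=[CH2:1])O1.C1C[C:7](=[O:3])C1>>C1C[C:7]([CH2:1][CH:2]=[CH2:6])([O:3][B:5]2OCCO2)C1`. As drawn, from left to right, this step is an allylboration of a ketone with two like groups, in which the allyl group passes to the carbonyl carbon over a ring of six as boron passes to oxygen, giving a boron alkoxide.

Which bonds must change? C1-C7 forms and B5-O3 forms, C6-B5 breaks, O3-C7 drops to a single bond, C1-C2 drops to a single bond, and C2-C6 rises to a double bond.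

What might one expect from these structures? The forecaster reasoned that boron would be eager for a fourth ligand and that boron-oxygen bonding would be strong. The forecaster concluded that B5-O3 should change before C1-C7. The forecaster assumed that the bond changes were coupled through one cyclic electron flow, and it concluded that the path would run in a single stage. The forecaster expected the transition state to sit near the middle of the path, with the new bonds only partly developed there. The forecaster reasoned that the carbonyl of the small ring would pyramidalize readily and that the two oxygens on boron would reduce its Lewis acidity, and it judged the height of the barrier from these two effects.

Now to the path from the reactant end. Energies are given in electronic energy at B3LYP-D3(BJ)/def2-SVP in the gas phase, unless something else is named, and a barrier is counted from the complex of the two partners. By bond order is meant the Wiberg bond order in the IAO basis, by charge the IAO charge. Around C7 and B5, at 51% of the stretch of the path in which the bonds change the electronic energy at B3LYP-D3(BJ)/def2-SVP in the gas phase is 13.4 kcal/mol above the complex of the two partners, with C1-C7 at 2.37 Å (bond order 0.21), B5-O3 at 1.58 Å (0.64), C6-B5 at 1.69 Å (0.75).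

Where does the transition state lie? The transition state lies at 56% of the stretch of the path in which the bonds change. On its place along the path, the blind forecast that the transition state would be central holds: judged by how far the bond changes have come at the transition state, 40% on average (under 40% early, over 60% late), the transition state is central; the per cent of the stretch says where it lies on the way, which is another measure.

How high is it? The calculation gives a 16.3 kcal/mol barrier in electronic energy above the complex of the two partners at ωB97M-V/def2-TZVP//B3LYP-D3(BJ)/def2-SVP in the gas phase. Beside that stands a 13.9 kcal/mol barrier in electronic energy above the complex of the two partners at B3LYP-D3(BJ)/def2-SVP in the gas phase. The blind forecast of 17.0 kcal/mol for the barrier in electronic energy above the complex of the two partners at B3LYP-D3(BJ)/def2-SVP in the gas phase was 3.1 kcal/mol too high.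

Do the bonds change together or one after the other? Along the path C6-B5 lags behind B5-O3. B5-O3 is half changed at 45% of the stretch of the path in which the bonds change, and C6-B5 is half changed at 69% of that stretch.

Which bond stands ahead at the transition state? At the transition state, C1-C7 is less advanced than B5-O3, and at the transition state, B5-O3 is further along than C6-B5. As for the pair B5-O3 and C1-C7, the blind forecast that B5-O3 would change before C1-C7 along the path has the numbers leaning its way: they put B5-O3 ahead, though not by enough on every measure for a firm call. The forecast that the path would run in one stage holds: the path has a single stage.

Then, around C7 and B5 again, at 99% of the stretch of the path in which the bonds change the electronic energy at B3LYP-D3(BJ)/def2-SVP in the gas phase is 15.7 kcal/mol below the complex of the two partners, with C1-C7 at 1.55 Å (bond order 0.94), B5-O3 at 1.37 Å (1.10), C6-B5 at 2.38 Å (0.11). At 99% of that stretch the path is not yet at its end: the energy there lies 13.2 kcal/mol above the minimum at the product end of the path. For the step as a whole the calculation finds a -28.9 kcal/mol reaction energy in electronic energy between the minima at the two ends of the path at B3LYP-D3(BJ)/def2-SVP in the gas phase.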